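What happens in this step, and what does its barrier tell me about a next step of the same class?

Start with the groups at the reacting atoms, as the drawing has them: `C[C:4](=[S:3])[O:7][c:2]1ccc(C(=O)C(F)(F)F)cc1>>C[C:4]([S:3][c:2]1ccc(C(=O)C(F)(F)F)cc1)=[O:7]`. The step drawn here, read from left to right, is a 1,3 shift of an aryl group from oxygen to sulfur in O-aryl thiono compounds.

In the reactant, C4 carries a methyl group, a double bond to S3 and a single bond to O7. S3 is bonded to C4 alone, while O7 bridges C4 and C2. C2 is a carbon of the aryl group, with two ring carbons as its neighbours besides O7 and no hydrogen on it. That aryl group is a benzene ring of six carbons. Para to C2 the ring carries a ketone group, whose carbonyl carbon also bears a trifluoromethyl group with its three fluorines. The atoms S3, C4, O7 and C2 make an open chain of four, and its two ends, S3 and C2, share no bond in the reactant.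

In the product, C2-S3 is the new bond and C2-O7 is lost, which leaves the ring carbon C2 bearing sulfur in place of oxygen. O7-C4 rises to a double bond and C4-S3 drops to a single bond. C4 now bears the methyl group, O7 as a carbonyl oxygen and S3, and S3 bridges C4 and C2.

Barriers from the reactant at its lowest located minimum, in electronic energy, in the gas phase, on geometries optimised at B3LYP-D3(BJ)/def2-SVP. At B3LYP/def2-SVP this step's barrier is 38.5 kcal/mol, at B3LYP-D3(BJ)/def2-SVP 38.3 kcal/mol: a move by -0.2 kcal/mol. In its class the 253 steps computed alike have a median move of -0.2 kcal/mol; the middle eight tenths reach from -0.5 kcal/mol to +0.3 kcal/mol: this step lies inside that span. In the median the class hardly moves, by -0.2 kcal/mol: what matters is the allowance; take what B3LYP/def2-SVP gives for the barrier of a next step computed alike, add the class's median, and the result estimates the B3LYP-D3(BJ)/def2-SVP barrier within an allowance of 0.5 kcal/mol: in the class itself that held for eight of ten or more of the steps. By themselves this step's two barriers differ by 0.2 kcal/mol; after the median is added the sum, 38.3 kcal/mol, stands 0.0 kcal/mol away, within the allowance. This step is one of the 253 steps counted.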